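One bond has to be made and one broken in `C/[N:4]=[CH:8]\[CH2:5][C:2](C)=O>>C[N:4]([C:2](C)=O)[CH:8]=[CH2:5]`. C2-N4 forms. C5-C2 breaks. A class means here the same pattern of bonds that form, break or change their order, between the same elements; its members are steps of two public data sets, computed anew.

Reading the left side as a synthetic chemist, I see one open chain with two functional groups in it. N4 carries a methyl group and is double-bonded to C8, so that end of the chain is an imine. C8 bears one hydrogen and is joined by a single bond to C5, a methylene carbon with two hydrogens. C5 is joined in turn to C2, the carbonyl carbon of a ketone, and C2 also carries a methyl group of its own. Counting along the chain, N4 and C2 are three bonds apart, with C8 and C5 between them. No atom in the molecule carries a formal charge.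

Seen as the move of one group, the acetyl unit, made up of C2, its oxygen and its methyl group, leaves C5 and lands on N4. The two bonds between those atoms change their order in the same step: C5-C8 rises to a double bond and C8-N4 drops to a single bond. The carbon-oxygen double bond at C2 is drawn on both sides and is not among the bonds that change, and no hydrogen changes its place. At the saddle point the reacting atoms C2, N4, C8 and C5 form a ring of four atoms.

The product is an amide: N4 now bears the methyl group, the acetyl carbon C2 and C8, and C8 and C5 make up a vinyl group with C5 as its methylene end.

Barriers from the minimum at the reactant end of the path, in electronic energy, in the gas phase, on geometries optimised at B3LYP-D3(BJ)/def2-SVP. +1.6 kcal/mol: by so much this step's barrier moves from M06-2X/def2-TZVP, 64.7 kcal/mol, to ωB97M-V/def2-TZVP, 66.3 kcal/mol. The class's own record, 282 steps computed alike: a median move of -0.1 kcal/mol, eight of ten from -0.8 kcal/mol to +1.0 kcal/mol: this step lies over the upper end of that span. A small median move, -0.1 kcal/mol: what counts on a next step of this class computed alike is the allowance, 1.1 kcal/mol around the barrier at M06-2X/def2-TZVP with the median added: it held in eight of ten or more of these steps. For this step the sum is 64.6 kcal/mol and the barrier at ωB97M-V/def2-TZVP 66.3 kcal/mol: 1.7 kcal/mol apart, outside the allowance; taken as it is, the barrier at M06-2X/def2-TZVP misses that at ωB97M-V/def2-TZVP by 1.6 kcal/mol; this step is one of the 282 steps counted.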